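`[Pd+:4]([c:3]1[n+]([O-])cc(cc1)C(Nc1ccc(OC)cc1)=O)(<-[OH:1][B-:5](O)([c:6]1ccc(cc1)F)O)<-[P:2](C1CCCCC1)(C1CCCCC1)C1CCCCC1`

What sits next to the metal in this step, and what does it cost the fluorophenyl ring to cross from boron to palladium? Start with the neighbours of Pd4, as the drawing gives them: `[Pd+:4]([c:3]1[n+]([O-])cc(cc1)C(Nc1ccc(OC)cc1)=O)(<-[OH:1][B-:5](O)([c:6]1ccc(cc1)F)O)<-[P:2](C1CCCCC1)(C1CCCCC1)C1CCCCC1>>[Pd:4](<-[P:2](C1CCCCC1)(C1CCCCC1)C1CCCCC1)(<-[OH:1][B:5](O)O)([c:3]1[n+](cc(cc1)C(Nc1ccc(cc1)OC)=O)[O-])[c:6]1ccc(cc1)F` The phosphine is tricyclohexylphosphine, bound through P2. The other neighbours are C3 of a pyridine oxide ring, which carries an amide to a methoxyphenyl group, and O1, a hydroxyl oxygen on B5. Besides O1, B5 holds further hydroxyl groups and C6 of the fluorophenyl ring. The drawing leaves it out, but C6 bridges B5 and Pd4 from the start. The step is an aryl transfer from boron to palladium (a transmetalation). The answer comes from a calculation, set here against a blind forecast made from the drawing. The neural network potential OrbMol v2 gave both geometries and energies.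

The forecaster began with a cationic palladium held by the phosphine, the electron-poor ring carbon C3 and O1, and saw C6 already leaning toward the open site opposite P2. The ring of Pd4, O1, B5 and C6 looked preorganized, and the step seemed mainly a slide of C6 from boron to metal. Tetrahedral, electron-rich B5 made C6 a good nucleophile and the positive metal a strong acceptor, which pointed to a modest barrier, kept above zero by ring strain and by crowding from the phosphine. As B5 flattened toward trigonal geometry it was to stay attached through O1 as a weak ligand, the formal charges were to cancel, and a strong metal-aryl bond was to replace a weak boron-aryl bond, so the forecaster judged the step clearly downhill. The forecaster weighed one loss against that gain: C6 ending opposite the strong donor P2, with O1 held only weakly opposite C3. The saddle point was placed fairly early to central, with the forming bond already near its final length and the breaking bond well stretched.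

Here is what the calculation found. This is one step of the cycle, from a complex taken as already formed. The bond Pd4-C6 is completed, and C6-B5 is lost. Pd4-C6 is 2.31 Å at the start, 2.14 Å in the transition state and 2.04 Å at the end. The forecast of 2.17 Å for the forming bond at the saddle point lay 0.03 Å too long. At the start C6-B5 is 1.66 Å, at the transition state 1.97 Å. On the breaking bond at the transition state the forecaster gave 1.95 Å, which is 0.02 Å too short. The total of the angles between the oxygens at B5 moves from 329° through 343° in the transition state to 360°. At the saddle point C6 stands opposite P2, and O1 opposite C3. The angle C6-Pd4-O1 goes from 68° through 76° at the saddle to 88°. The angle P2-Pd4-C6 moves from 176° in the transition structure to 171° at the end. The potential was trained to match ωB97M-V with def2-TZVPD. At the saddle point Pd4-P2 comes to 2.33 Å; it is 2.28 Å at the start and 2.41 Å at the end. Pd4-C3 stays at 1.96 Å throughout. Values are gas-phase electronic energy, counted from the starting minimum. This step carries a barrier of 7.5 kcal/mol. The path began from a single starting conformer. On the barrier the forecaster gave 9.0 kcal/mol, which is 1.5 kcal/mol too high. Counted from the start, the final form is 4.1 kcal/mol lower, leaving 11.6 kcal/mol for the reverse step. For end minus start the guess stood at -14.0 kcal/mol, 9.9 kcal/mol too low.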